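The bonds to make and break, named by their atom labels, come straight from the drawn reaction `C[C:9]#[N+:3][CH-:4][C:6](C(F)(F)F)=[CH2:7]>>C[C:9]1=[N:3][CH:4]=[C:6](C(F)(F)F)[CH2:7]1`. As drawn, from left to right, this step is a 1,5-electrocyclisation of a C-vinyl nitrile ylide. One bond has to be made, C9-C7, and no bond has to be broken outright: every other change is a shift of bond order within the same chain of atoms.

The reactant `[CH2:7]=[C:6]([CH-:4][N+:3]#[C:9]C)C(F)(F)F` is an open chain. Reading along it, C9 carries a methyl group and a triple bond to N3. N3 has the formal positive charge and a single bond to C4. C4 carries one hydrogen, the formal negative charge and a single bond to C6. C6 carries the trifluoromethyl group and a double bond to C7. C7 is a methylene end with two hydrogens. The molecule is neutral overall, with its two formal charges on the neighbours N3 and C4.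

The two ends of the reacting chain are C9 and C7, and C9-C7 forms between them. C9-N3 goes from triple to double as drawn. C6-C7 drops to a single bond. C4-C6 rises to a double bond. C4-N3 is drawn single on both sides. No hydrogen changes its atom.

What is new in the product `C[C:9]1=[N:3][CH:4]=[C:6](C(F)(F)F)[CH2:7]1` is a five-membered ring of C9, N3, C4, C6 and C7, and the formal charges are gone: C9 now bears the methyl group, a double bond to N3 and a single bond to C7, while C7 is a ring methylene between C6 and C9. Both barriers are electronic energies in the gas phase, counted from the reactant at its lowest located minimum, on geometries from B3LYP-D3(BJ)/def2-SVP. -1.2 kcal/mol: by so much this step's barrier moves from B3LYP-D3(BJ)/def2-SVP, 13.6 kcal/mol, to B3LYP-D3(BJ)/def2-TZVP, 12.4 kcal/mol. The 66 steps of its class computed alike show -0.7 kcal/mol in the median for that change, eight of ten between -1.2 kcal/mol and -0.5 kcal/mol: this step lies at the lower edge of that span. The barrier at B3LYP-D3(BJ)/def2-SVP with the class's median added came within 0.5 kcal/mol of the barrier at B3LYP-D3(BJ)/def2-TZVP in eight of ten or more of these steps: allow for as much on a next step of the class. This step's own sum, 12.9 kcal/mol, misses its barrier at B3LYP-D3(BJ)/def2-TZVP by 0.5 kcal/mol: within the allowance; with nothing added the two barriers lie 1.2 kcal/mol apart; this step is one of the 66 steps counted.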